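Look at the ether as drawn, `C/[CH:8]=[CH:6]/[CH2:2][O:1]/[CH:3]=[CH:5]/c1ccc(Br)cc1`. What sits on the reacting atoms? At one end you have C8, which carries a methyl group and is doubly bonded to C6. C6 is joined to the methylene carbon C2, and C2 is bonded to O1. At the other end you have C5, which carries a para-bromophenyl group and is doubly bonded to C3, and C3 is bonded to O1. Each of the two double bonds is drawn trans. Now count along the chain: C5, C3, O1, C2, C6, C8. That is six atoms, with a new bond possible between the two ends.

What has to happen? The reaction as drawn is `C/[CH:8]=[CH:6]/[CH2:2][O:1]/[CH:3]=[CH:5]/c1ccc(Br)cc1>>C[C@@H:8]([CH:6]=[CH2:2])[C@@H:5](c1ccc(Br)cc1)[CH:3]=[O:1]`. In it C5-C8 forms and O1-C2 breaks. C3-O1 rises to a double bond and C2-C6 rises to a double bond, while C5-C3 drops to a single bond and C6-C8 drops to a single bond. You end with an aldehyde group at C3 and a terminal double bond between C2 and C6.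

So where is the fork? Both paths make and break the very same bonds, and what separates them is a name: chair or boat. The ring of six reacting atoms at the saddle point lies roughly as in the chair form of cyclohexane on one path and roughly as in the boat form on the other. The chair path ends at `[CH2:2]=[CH:6][C@H:8](C)[C@H:5]([CH:3]=[O:1])c1ccc(Br)cc1` and the boat path at `[CH2:2]=[CH:6][C@@H:8](C)[C@H:5]([CH:3]=[O:1])c1ccc(Br)cc1`. Compare the two drawings: the products differ in the configuration at C8, and C5 is drawn alike in both.

What would you foresee from the structures alone? The forecaster reasoned that the boat would bring the two carbon fragments into an eclipsed arrangement. It reasoned that the chair would stagger everything and would let the methyl group and the aryl group take pseudo-equatorial positions. The forecaster thought that an aryl ring in a boat could lie over the allyl fragment and gain stabilising overlap. It expected that this overlap would offset part of the boat's cost. The forecaster expected that the chair path would have the lower barrier, and it guessed a size for the gap.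

Now for the calculation: the level is ωB97M-V/def2-TZVP//B3LYP-D3(BJ)/def2-SVP in the gas phase, the energies are given in electronic energy and a barrier is counted from the reactant at its lowest located minimum, unless something else is named. On the ranking of the two paths, the blind forecast that the chair path would have the lower barrier holds: the barrier in electronic energy above the reactant at its lowest located minimum at ωB97M-V/def2-TZVP//B3LYP-D3(BJ)/def2-SVP in the gas phase on the chair path, 30.2 kcal/mol, is lower than that on the boat path, 34.0 kcal/mol. And the size of the gap? The blind forecast of 3.5 kcal/mol for the gap by which the chair path would lie below the other, both barriers taken in electronic energy above the reactant at its lowest located minimum at ωB97M-V/def2-TZVP//B3LYP-D3(BJ)/def2-SVP in the gas phase, came out 0.3 kcal/mol too small, which counts as a hit. The chair path is favoured over the boat path, of the paths computed, and the barrier in electronic energy above the reactant at its lowest located minimum at ωB97M-V/def2-TZVP//B3LYP-D3(BJ)/def2-SVP in the gas phase of the chair path lies 3.8 kcal/mol below that of the boat path. You can read a second pair of barriers from the same calculation: the barrier in electronic energy above the reactant at its lowest located minimum at B3LYP-D3(BJ)/def2-SVP in the gas phase on the boat path, 26.9 kcal/mol, is higher than that on the chair path, 24.6 kcal/mol. What about the products at the ends of the two paths? The reaction energy in electronic energy between the reactant and the product, each at its lowest located minimum at ωB97M-V/def2-TZVP//B3LYP-D3(BJ)/def2-SVP in the gas phase on the boat path, -12.7 kcal/mol, is higher than that on the chair path, -13.8 kcal/mol.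

Now go to the two saddle points. Before you ask how far each bond has come, take the convention: the bond orders are of Wiberg's kind, in the IAO basis, at B3LYP-D3(BJ)/def2-SVP. Where do the transition states stand along their paths? The transition state is central in both paths. Start with the chair, whose saddle point shows 2.44 Å for C5-C8 and 2.03 Å for O1-C2 at the chair transition state, and O1-C2 is further along than C5-C8 at the chair transition state. On the boat path you meet 2.53 Å for C5-C8 and 2.10 Å for O1-C2 at the boat transition state, and O1-C2 is further along than C5-C8 at the boat transition state. And the share of change in each bond, path against path? The two paths are about the same in the share of its change in bond order that C5-C8 has made and the share of its change in bond order that O1-C2 has made, all at the transition state.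

Now the two distances, one at a time. O1-C2 at the boat transition state, 2.10 Å, is longer than that bond at the chair transition state, 2.03 Å. C5-C8 at the chair transition state, 2.44 Å, is shorter than that bond at the boat transition state, 2.53 Å. Does the C5-C8 distance at the transition state go along with the barrier here?

In this pair the lower barrier in electronic energy above the reactant at its lowest located minimum at ωB97M-V/def2-TZVP//B3LYP-D3(BJ)/def2-SVP in the gas phase goes with the shorter C5-C8 distance at the transition state.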